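How high is the barrier for this step, `FC(F)(F)c1cccc(S[C:7]([O:1][CH2:9][CH:5]=[CH2:8])=[S:4])c1>>FC(F)(F)c1cccc(S[C:7](=[O:1])[S:4][CH2:8][CH:5]=[CH2:9])c1`, and what does its transition state look like?

Let us go through it slowly. Looking at these two structures, the forecaster thought that the allyl group should shift from O1 to S4 in one move. As drawn, from left to right, this step is a concerted [3,3] rearrangement of an O-allylic thiono compound to the S-allylic thiolo compound.

Read the drawing with me. C7 carries O1, the double-bonded S4 and a second sulfur, which is linked to a ring bearing a trifluoromethyl group. The allyl chain runs from O1 through C9 and C5 to C8. S4-C8 forms and O1-C9 breaks. C7-O1 rises to a double bond and S4-C7 drops to a single bond. In the allyl chain, C9-C5 rises to a double bond and C5-C8 drops to a single bond.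

What about the height of the climb? The forecaster reasoned that the large, polarizable S4 should be a good partner for bond formation at long range. It thought that O1-C9 would stretch easily because the thiocarbonyl carbon should stabilise what it mistook for positive character developing on the heteroatom fragment, though in such a shift that fragment gains negative character and the allyl group positive. It reasoned that the trifluoromethyl group should make S4 slightly less electron-rich and would do little to lower the barrier. The forecaster expected a barrier moderately below that of an all-carbon or all-oxygen rearrangement.

And the transition state? The forecaster judged the step to be clearly exothermic because a carbon-oxygen double bond would replace a weaker carbon-sulfur double bond. It concluded that the transition state should be early. O1-C9 should be stretched, yet not far past its normal length. S4-C8 should still be long because of the large radius of sulfur. The allyl part should still look more like the reactant than the product.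

Let us turn to the energies. What follows is electronic energy at ωB97M-V/def2-TZVP on geometries from B3LYP-D3(BJ)/def2-SVP in the gas phase wherever nothing else is named, with each barrier counted from the reactant at its lowest located minimum. Across the whole step the calculation has a reaction energy of -14.4 kcal/mol in electronic energy between the separate, relaxed molecules of the two sides at ωB97M-V/def2-TZVP//B3LYP-D3(BJ)/def2-SVP in the gas phase. The climb itself comes to a 29.3 kcal/mol barrier in electronic energy above the reactant at its lowest located minimum at ωB97M-V/def2-TZVP//B3LYP-D3(BJ)/def2-SVP in the gas phase. The blind forecast of 27.0 kcal/mol for the barrier in electronic energy above the reactant at its lowest located minimum at ωB97M-V/def2-TZVP//B3LYP-D3(BJ)/def2-SVP in the gas phase came out 2.3 kcal/mol too low.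

Next come the two bonds that carry the shift. The breaking bond starts out as O1-C9 measuring 1.44 Å at the reactant end of the path. The stretched bond appears in the optimised structure as O1-C9 measuring 1.91 Å at the transition state. The forecast of 2.05 Å for O1-C9 came out 0.14 Å too long, which counts as a hit. The forming bond comes in with S4-C8 measuring 2.64 Å. The forecast of 2.55 Å for S4-C8 came out 0.09 Å too short, which counts as a hit. The finished bond is S4-C8 measuring 1.84 Å at the product end of the path.

What of the shape? In the calculation the reacting atoms form a ring of six atoms, in a chair. How far has each bond come at that point? The charges are IAO charges and the bond orders are of Wiberg's kind, in the IAO basis, at B3LYP-D3(BJ)/def2-SVP. Around C7 the computed structure has C7-O1 with a bond order of 1.42 at the transition state and S4-C7 with a bond order of 1.44. In the allyl chain it has C9-C5 with a bond order of 1.35 and C5-C8 with a bond order of 1.60. O1-C9 has covered 54% of the way to its product bond order, and S4-C8 has covered 27% of the way to its product bond order. Along the path S4-C8 lags behind O1-C9, with a synchronicity of 0.67 at the transition state. The path has a single stage. On average the two forming and breaking bonds stand at 41% of their change in bond order at the transition state. The blind forecast that the transition state would be early does not hold: the saddle point is central.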